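How high is the barrier here? I start with the drawing and leave the energies for later.

Here is the molecule: `c12cc(OC3CCCC3)c(OC)cc1C([C@@H]([CH2:3][CH:6]1[CH2:7][CH2:8][NH:2][CH2:4][CH2:1]1)C2)=O`.

The origin of the structures and energies is a neural network potential named OrbMol v2.

I read it from the aromatic end. A benzene ring carries a methoxy group and a cyclopentyloxy group on neighbouring carbons. That benzene ring is fused to a cyclopentanone, which gives an indanone. The ring carbon beside the ketone carries the methylene C3. C3 is bonded to C6, and C6 belongs to a piperidine ring. I trace that ring atom by atom: C1-C4-N2-C8-C7-C6, and then back to C1. N2 and C6 face each other across the ring. C4 and C8 flank the nitrogen, and C1 and C7 flank C6. N2 carries only H2 outside the ring, and C6 carries C3 and its own hydrogen. The whole indanone hangs from C6 through C3.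

What happens here is a piperidine ring leaving its chair.

The drawing leaves me with questions. Which shapes are the two minima? Where do H2 and C3 sit at the start? How deep is the ring's pucker at each point? What does N2 do along the way?

From the chair the ring goes over to a twist-boat. In the chair, H2 on N2 is axial and C3 on C6 is equatorial. At the top of the barrier the ring's puckering amplitude comes to 0.56 Å; it is 0.54 Å in the chair and 0.77 Å in the twist-boat. The sum of the three bond angles at N2 reads 330° at the top of the barrier, against about 330° in the chair and about 335° in the twist-boat.

The potential approximates ωB97M-V/def2-TZVPD.

Now I turn to the energies.

Numbers mean gas-phase electronic energy, measured from the starting minimum.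

I read an 11.4 kcal/mol barrier for this step.

A single starting conformer lies behind the barrier.

The step ends 6.1 kcal/mol above its start. That leaves 5.3 kcal/mol for the reverse step.

Other ways out of this chair, and the other chair, were not computed.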